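Look first at the cation as drawn, `CC(C)[C:8]([C:6](=[OH+])[CH:7]=[CH2:4])=[CH2:1]`, and ask what sits on the reacting atoms. C8 carries an isopropyl group and is double-bonded to its methylene end, C1. Next to it stands C6, which holds the doubly bonded, protonated oxygen with the formal positive charge. C6 is also bonded to C7, a vinyl carbon whose methylene end is C4. So you have two arms on C6, each ending in a methylene carbon.

What has to happen? C4-C1 forms, joining the two ends. C4-C7 drops to a single bond, and C8-C1 drops to a single bond. The product, `CC(C)[C:8]1=[C:6](O)[CH+:7][CH2:4][CH2:1]1`, has a five-membered ring. Its double bond carries the isopropyl group at one end and a hydroxyl group at the other, and the formal positive charge now stands on C7.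

The saddle point and the minima on both sides were optimised at B3LYP-D3(BJ)/def2-SVP, and each other level you meet here is a single point on those geometries. How high is the barrier at each level? And how far does each number stand from the one at the level of the geometry? What follows is electronic energy at B3LYP-D3(BJ)/def2-SVP in the gas phase wherever nothing else is named, with each barrier counted from the reactant at its lowest located minimum. The ring closure starts from a 13.9 kcal/mol barrier in electronic energy above the reactant at its lowest located minimum at B3LYP-D3(BJ)/def2-SVP in the gas phase.

What do the other levels give? For this step there is a 13.8 kcal/mol barrier in electronic energy above the reactant at its lowest located minimum at B3LYP-D3(BJ)/6-31G(d)//B3LYP-D3(BJ)/def2-SVP in the gas phase. Next comes an 11.9 kcal/mol barrier in electronic energy above the reactant at its lowest located minimum at PBE0-D3(BJ)/def2-SVP//B3LYP-D3(BJ)/def2-SVP in the gas phase. The ring closure also has a 14.8 kcal/mol barrier in electronic energy above the reactant at its lowest located minimum at M06-2X/6-311+G(d,p)//B3LYP-D3(BJ)/def2-SVP in the gas phase. Then you have a 14.6 kcal/mol barrier in electronic energy above the reactant at its lowest located minimum at ωB97X-D/6-311+G(d,p)//B3LYP-D3(BJ)/def2-SVP in the gas phase. Finally there is a 14.7 kcal/mol barrier in electronic energy above the reactant at its lowest located minimum at ωB97X-D/def2-TZVP//B3LYP-D3(BJ)/def2-SVP in the gas phase.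

Now turn to the other end of the step: where does the product stand against the reactant? You begin with a reaction energy in electronic energy between the separate, relaxed molecules of the two sides at B3LYP-D3(BJ)/def2-SVP in the gas phase that comes to -15.6 kcal/mol. Beside it stands a reaction energy in electronic energy between the separate, relaxed molecules of the two sides at B3LYP-D3(BJ)/6-31G(d)//B3LYP-D3(BJ)/def2-SVP in the gas phase that comes to -15.0 kcal/mol. Next comes a reaction energy in electronic energy between the separate, relaxed molecules of the two sides at PBE0-D3(BJ)/def2-SVP//B3LYP-D3(BJ)/def2-SVP in the gas phase that comes to -21.8 kcal/mol. The step also has a reaction energy in electronic energy between the separate, relaxed molecules of the two sides at M06-2X/6-311+G(d,p)//B3LYP-D3(BJ)/def2-SVP in the gas phase that comes to -15.5 kcal/mol. Then you have a reaction energy in electronic energy between the separate, relaxed molecules of the two sides at ωB97X-D/6-311+G(d,p)//B3LYP-D3(BJ)/def2-SVP in the gas phase that comes to -18.0 kcal/mol. Finally there is a reaction energy in electronic energy between the separate, relaxed molecules of the two sides at ωB97X-D/def2-TZVP//B3LYP-D3(BJ)/def2-SVP in the gas phase that comes to -17.9 kcal/mol.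

Back to the barrier, and to the shifts, taken in the same order. Begin where the barriers began: in electronic energy in the gas phase, the change from B3LYP-D3(BJ)/def2-SVP to B3LYP-D3(BJ)/6-31G(d)//B3LYP-D3(BJ)/def2-SVP moves the barrier, counted from the reactant at its lowest located minimum, by 0.1 kcal/mol, which counts as about the same. Go on to the next pair, where in electronic energy in the gas phase, the change from B3LYP-D3(BJ)/def2-SVP to PBE0-D3(BJ)/def2-SVP//B3LYP-D3(BJ)/def2-SVP lowers the barrier, counted from the reactant at its lowest located minimum, by 2.0 kcal/mol. And the pair after that? Here in electronic energy in the gas phase, the change from B3LYP-D3(BJ)/def2-SVP to M06-2X/6-311+G(d,p)//B3LYP-D3(BJ)/def2-SVP moves the barrier, counted from the reactant at its lowest located minimum, by 0.9 kcal/mol, which counts as about the same. Then, for the next one, in electronic energy in the gas phase, the change from B3LYP-D3(BJ)/def2-SVP to ωB97X-D/6-311+G(d,p)//B3LYP-D3(BJ)/def2-SVP moves the barrier, counted from the reactant at its lowest located minimum, by 0.7 kcal/mol, which counts as about the same. To close, in electronic energy in the gas phase, the change from B3LYP-D3(BJ)/def2-SVP to ωB97X-D/def2-TZVP//B3LYP-D3(BJ)/def2-SVP moves the barrier, counted from the reactant at its lowest located minimum, by 0.8 kcal/mol, which counts as about the same.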